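`C=CC[N:8]=[N+:7]=[N-:4].CC(=O)[C:6]#[CH:9]`

The bonds to be made are N8-C9 and N4-C6, in this step: `C=CC[N:8]=[N+:7]=[N-:4].CC(=O)[C:6]#[CH:9]>>C=CC[n:8]1[n:7][n:4][c:6](C(C)=O)[cH:9]1`. No bond is drawn as breaking. N8 is the nitrogen that carries the allyl group, and N4 is the other end of the azide chain. C9 is the alkyne carbon with the hydrogen, and C6 is the alkyne carbon joined to the acetyl group. With N8-C9 and N4-C6 in place, the atoms N8, N7, N4, C6 and C9 stand in a ring of five atoms.

The step drawn here, read from left to right, is a 1,3-dipolar cycloaddition of an azide to an alkyne.

Two questions are open. How high is the saddle point between the two separate molecules and this ring? And does "the barrier" remain one number when the kind of energy is changed?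

What follows is electronic energy at ωB97M-V/def2-TZVP on geometries from B3LYP-D3(BJ)/def2-SVP in the gas phase, with each barrier counted from the separated molecules, wherever nothing else is named. The calculation gives a barrier of 15.5 kcal/mol above the separated molecules, in electronic energy at ωB97M-V/def2-TZVP//B3LYP-D3(BJ)/def2-SVP in the gas phase.

Which term enters next? Zero-point energy is the vibrational energy that a molecule keeps even in its lowest vibrational state. With this term included, the step has a barrier of 16.3 kcal/mol above the separated molecules, in electronic energy with zero-point energy at ωB97M-V/def2-TZVP//B3LYP-D3(BJ)/def2-SVP in the gas phase. Going from electronic energy to electronic energy with zero-point energy at B3LYP-D3(BJ)/def2-SVP in the gas phase moves the barrier, counted from the separated molecules, by 0.8 kcal/mol: the two values count as about the same.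

Does enthalpy give another answer? In this kind of energy, the step has a barrier of 15.9 kcal/mol above the separated molecules, in enthalpy at ωB97M-V/def2-TZVP//B3LYP-D3(BJ)/def2-SVP in the gas phase. Going from electronic energy to enthalpy at B3LYP-D3(BJ)/def2-SVP in the gas phase moves the barrier, counted from the separated molecules, by 0.4 kcal/mol: the two values count as about the same.

What becomes of the barrier in free energy, with every vibration treated as harmonic? The computed value is a barrier of 28.8 kcal/mol above the separated molecules, in free energy (harmonic, 1 atm) at ωB97M-V/def2-TZVP//B3LYP-D3(BJ)/def2-SVP in the gas phase. Going from electronic energy to free energy (harmonic, 1 atm) at B3LYP-D3(BJ)/def2-SVP in the gas phase raises the barrier, counted from the separated molecules, by 13.3 kcal/mol.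

How does that value respond to a different handling of the low modes? With the treatment after Grimme, the step has a barrier of 29.5 kcal/mol above the separated molecules, in free energy (low modes after Grimme, 1 atm) at ωB97M-V/def2-TZVP//B3LYP-D3(BJ)/def2-SVP in the gas phase. Going from electronic energy to free energy (low modes after Grimme, 1 atm) at B3LYP-D3(BJ)/def2-SVP in the gas phase raises the barrier, counted from the separated molecules, by 14.0 kcal/mol.

What remains is the standard state, and the question of what each free energy becomes on the molar scale. For the harmonic treatment, the step has a barrier of 26.9 kcal/mol above the separated molecules, in free energy (harmonic, 1 M) at ωB97M-V/def2-TZVP//B3LYP-D3(BJ)/def2-SVP in the gas phase. Going from electronic energy to free energy (harmonic, 1 M) at B3LYP-D3(BJ)/def2-SVP in the gas phase raises the barrier, counted from the separated molecules, by 11.4 kcal/mol. For the low modes after Grimme, the calculation places the step at a barrier of 27.6 kcal/mol above the separated molecules, in free energy (low modes after Grimme, 1 M) at ωB97M-V/def2-TZVP//B3LYP-D3(BJ)/def2-SVP in the gas phase. Going from electronic energy to free energy (low modes after Grimme, 1 M) at B3LYP-D3(BJ)/def2-SVP in the gas phase raises the barrier, counted from the separated molecules, by 12.1 kcal/mol.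

Where does the step lead, once the ring of `C=CCn1cc(C(C)=O)nn1` is closed? The step has a reaction energy that comes to -77.6 kcal/mol between the minima at the two ends of the path, in electronic energy at ωB97M-V/def2-TZVP//B3LYP-D3(BJ)/def2-SVP in the gas phase. The path also has a reaction energy that comes to -75.4 kcal/mol between the minima at the two ends of the path, in electronic energy at B3LYP-D3(BJ)/def2-SVP in the gas phase.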